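Which bonds have to be made and broken in `C[C:2]#[N+:4][N-:3][C:9](c1cccnc1)=[O:1]>>C[c:2]1[n:4][n:3][c:9](-c2cccnc2)[o:1]1`? The step drawn here, read from left to right, is a ring closure of an N-acyl nitrile imine to a 1,3,4-oxadiazole.

C2-O1 forms, and it is the one new connection in the step. No connection between two atoms is severed. C2-N4, N3-C9 and C9-O1 stand in both structures, and each of these three changes its order.

What does the reactant look like? The reactant `C[C:2]#[N+:4][N-:3][C:9](=[O:1])c1cccnc1` is an open chain, and its five reacting atoms run in the order C2, N4, N3, C9, O1. C2 is joined to N4 by a triple bond. N4 and N3 are neighbours, and they carry the two formal charges: plus on N4, minus on N3. N3 is joined to C9 by a single bond, and C9 to O1 by a double bond. C2 and O1 stand at the two ends of this chain.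

What else sits at the reacting atoms? C2 bears a methyl group. C9 bears a pyridine ring, attached through a ring carbon that is separated from the ring nitrogen by one further ring carbon. N4, N3 and O1 bear no substituent.

What is new in the product? The product `C[c:2]1[n:4][n:3][c:9](-c2cccnc2)[o:1]1` holds a five-membered ring with two neighbouring nitrogens and one oxygen, and it carries no formal charges. With localised bonds drawn, C2-N4 is a double bond, N3-C9 rises to a double bond and C9-O1 drops to a single bond. The methyl group and the pyridine ring are now substituents on this ring.

Electronic energies in the gas phase, barriers from the reactant at its lowest located minimum; both levels on geometries from B3LYP-D3(BJ)/def2-SVP. This step's barrier reads 7.0 kcal/mol at B3LYP-D3(BJ)/def2-SVP and 6.4 kcal/mol at B3LYP-D3(BJ)/def2-TZVP, a move by -0.6 kcal/mol. The class's own record, 97 steps computed alike: a median move of -0.2 kcal/mol, eight of ten from -0.9 kcal/mol to -0.1 kcal/mol: this step lies inside that span. The class's median move, -0.2 kcal/mol, is small: what counts on a next step of this class computed alike is the allowance: the barrier at B3LYP-D3(BJ)/def2-SVP with the median added came within 0.7 kcal/mol of the barrier at B3LYP-D3(BJ)/def2-TZVP in eight of ten or more of these steps. This step's own sum, 6.8 kcal/mol, misses its barrier at B3LYP-D3(BJ)/def2-TZVP by 0.4 kcal/mol: within the allowance; without the median added the miss is 0.6 kcal/mol; this step is itself among the 97 steps counted.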